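The forecaster could see the structures and the bonds that change, and it could see no number of the calculation. I write the step down as drawn: `COc1ccccc1[C:7]1=[CH:2][CH2:4][O:9][S@@:1](=O)[CH2:6]1>>COc1ccccc1[C:7]([CH:2]=[CH2:4])=[CH2:6].O=[S:1]=[O:9]`. As drawn, from left to right, this step is a retro-hetero-Diels-Alder loss of sulfur dioxide from a sultine to a diene.

I walk round the ring. C7 carries the aryl group with its ortho methoxy and is double-bonded to C2. C2 is joined to C4, C4 to O9, O9 to S1, S1 to C6, and C6 back to C7. That makes six ring atoms. S1 also carries a second oxygen, drawn double. Two bonds break: C6-S1 and C4-O9. C6-C7 rises to a double bond, and C2-C4 rises to a double bond. C7-C2 drops to a single bond. O9-S1 rises to a double bond in the sulfur dioxide that leaves. The drawing gives me atoms and bonds. It gives me no distance and no energy. The forecaster had to reason toward those, so I retell that reasoning now.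

The barrier comes up for it straight away. The forecaster reasoned that the aryl group on C7 would conjugate with the forming diene. It reasoned that this conjugation would ease the transition state. It argued that the release of a small gaseous molecule should trim the free-energy barrier. The forecaster judged that a single estimate would serve for the barrier.

Then the two breaking bonds. The forecaster reasoned that sulfur would form long, soft bonds. It expected the weaker C6-S1 to be stretched further at the transition state. It expected the shorter and stronger C4-O9 to be less elongated in absolute terms. The forecaster inferred a length for each of the two bonds.

Then the position of the transition state. The forecaster reasoned that a step exergonic in free energy but not extremely so should sit neither very early nor very late. The forecaster concluded that the transition state would be central.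

Now the calculation, one question at a time. How long is the carbon-sulfur bond? The path opens with a C6-S1 distance of 1.88 Å at the reactant end of the path, and the optimised saddle point has a C6-S1 distance of 2.22 Å at the transition state. The forecast of 2.45 Å for C6-S1 came out 0.23 Å too long.

What about the carbon-oxygen bond? The calculation starts from a C4-O9 distance of 1.45 Å at the reactant end of the path and arrives at a C4-O9 distance of 2.04 Å at the transition state. The forecast of 2.10 Å for C4-O9 came out 0.06 Å too long, which counts as a hit. The guess that C6-S1 would be stretched further than C4-O9 does not hold: C4-O9 has lengthened more.

Distances are settled, so I look at the electrons. Bond orders are Wiberg bond orders in the IAO basis and charges are IAO charges, at B3LYP-D3(BJ)/def2-SVP. For the two breaking bonds I read C6-S1 with a bond order of 0.45 at the transition state and C4-O9 with a bond order of 0.35. What about the ring bonds that are drawn with a new order? I read C6-C7 with a bond order of 1.34, C2-C4 with a bond order of 1.46 and C7-C2 with a bond order of 1.38. The bond inside the leaving fragment comes next, with O9-S1 with a bond order of 1.13.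

Now the atoms around the oxygen. For the sulfur I set a charge of 1.24 e on S1 at the reactant end of the path beside a charge of 1.28 e on S1 at the transition state. For the oxygen that leaves with it, the calculation has a charge of -0.56 e on O9 at the reactant end of the path and a charge of -0.69 e on O9 at the transition state. At the carbon that held this oxygen I find a charge of -0.06 e on C4 at the reactant end of the path and a charge of -0.13 e on C4 at the transition state.

How far along is the whole change? C6-S1 stands at 48% of its change in bond order, and C4-O9 stands at 62% of its change in bond order. The two breaking bonds have made 55% of their change in bond order on average. The calculation attaches a synchronicity of 0.87 at the transition state to this pair. The path runs in one stage. The blind forecast that the transition state would be central holds: this is a central transition state.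

That leaves the energies. Energies are given in free energy (low modes after Grimme, 1 M) at ωB97M-V/def2-TZVP//B3LYP-D3(BJ)/def2-SVP in the gas phase, unless something else is named, and a barrier is counted from the reactant at its lowest located minimum. Across the whole step the calculation arrives at a -4.0 kcal/mol reaction energy in free energy (low modes after Grimme, 1 M) between the separate, relaxed molecules of the two sides at ωB97M-V/def2-TZVP//B3LYP-D3(BJ)/def2-SVP in the gas phase. One height remains, the pass itself. The climb comes out as a barrier of 23.6 kcal/mol in free energy (low modes after Grimme, 1 M) above the reactant at its lowest located minimum at ωB97M-V/def2-TZVP//B3LYP-D3(BJ)/def2-SVP in the gas phase. The blind forecast of 19.0 kcal/mol for the barrier in free energy (low modes after Grimme, 1 M) above the reactant at its lowest located minimum at ωB97M-V/def2-TZVP//B3LYP-D3(BJ)/def2-SVP in the gas phase came out 4.6 kcal/mol too low.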